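`COC(OC)[C:1]1=[C:9](Cl)[CH2:3][N:5]=[N:7][CH2:4]1`

I have to break C3-N5 and C4-N7 in `COC(OC)[C:1]1=[C:9](Cl)[CH2:3][N:5]=[N:7][CH2:4]1>>COC(OC)[C:1]([C:9](Cl)=[CH2:3])=[CH2:4].[N:5]#[N:7]`. Those are the only two bonds that go. I count no bond forming between atoms that were apart. The reactant is a six-membered ring. C3 and C4 are its two methylene carbons, and each holds one nitrogen. N5 and N7 are joined to each other, so they leave as one molecule. N7-N5 is double in the ring and triple in the dinitrogen. Now the carbon skeleton. C3-C9 rises to a double bond. C1-C4 rises to a double bond. C9-C1 drops to a single bond. The chlorine stays on C9. The carbon with the two methoxy groups stays on C1.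

As drawn, from left to right, this step is a retro-Diels-Alder loss of dinitrogen from a 3,6-dihydropyridazine to a diene.

That settles the bookkeeping. Three questions are open. How high is the climb to the saddle point? From which minimum do I count it? How much does the number depend on the method?

I need an energy now, and I fix my terms: unless something else is named, an energy here is an electronic energy at ωB97M-V/def2-TZVP on geometries from B3LYP-D3(BJ)/def2-SVP in the gas phase, and a barrier is counted from the reactant at its lowest located minimum. The climb comes out as a barrier of 14.3 kcal/mol in electronic energy above the reactant at its lowest located minimum at ωB97M-V/def2-TZVP//B3LYP-D3(BJ)/def2-SVP in the gas phase.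

Next, the starting point. The path from the saddle point ends on a minimum of its own on the reactant side, and I can count from there too. That count yields a barrier of 13.9 kcal/mol in electronic energy above the minimum at the reactant end of the path at ωB97M-V/def2-TZVP//B3LYP-D3(BJ)/def2-SVP in the gas phase.

Now I turn to the method and leave the structures alone. With the saddle point and the minima on both sides kept as optimised at B3LYP-D3(BJ)/def2-SVP, the barrier in electronic energy above the reactant at its lowest located minimum in the gas phase comes to 11.2 kcal/mol at B3LYP-D3(BJ)/def2-SVP, 12.6 kcal/mol at M06-2X/6-311+G(d,p), 12.7 kcal/mol at M06-2X/6-31G(d), 17.0 kcal/mol at ωB97X-D/def2-SVP and 14.3 kcal/mol at ωB97M-V/def2-TZVP. I take the shifts one at a time. To begin, in electronic energy in the gas phase, the change from B3LYP-D3(BJ)/def2-SVP to M06-2X/6-311+G(d,p)//B3LYP-D3(BJ)/def2-SVP raises the barrier, counted from the reactant at its lowest located minimum, by 1.4 kcal/mol. Next, in electronic energy in the gas phase, the change from B3LYP-D3(BJ)/def2-SVP to M06-2X/6-31G(d)//B3LYP-D3(BJ)/def2-SVP raises the barrier, counted from the reactant at its lowest located minimum, by 1.5 kcal/mol. And then, in electronic energy in the gas phase, the change from B3LYP-D3(BJ)/def2-SVP to ωB97X-D/def2-SVP//B3LYP-D3(BJ)/def2-SVP raises the barrier, counted from the reactant at its lowest located minimum, by 5.8 kcal/mol.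

One thing remains: where the step leads. The path has a reaction energy of -36.1 kcal/mol in electronic energy between the minima at the two ends of the path at ωB97M-V/def2-TZVP//B3LYP-D3(BJ)/def2-SVP in the gas phase. It also has a reaction energy of -31.0 kcal/mol in electronic energy between the minima at the two ends of the path at B3LYP-D3(BJ)/def2-SVP in the gas phase.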